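Let us draw the two molecules on the board, `C[N-:5][N+:6]#[C:4]C(F)(F)F` and `COC(=O)C[C:7]#[CH:2]`. The molecule with two nitrogens has a methyl group on N5 and a trifluoromethyl group on C4, with N6 standing between them. N5 carries the formal negative charge, N6 carries the formal positive charge, and C4-N6 is drawn as a triple bond. The other molecule has its triple bond at C2-C7. C2 bears only a hydrogen, while C7 carries a methylene group, and that methylene leads on to the ester group.

Two new bonds must close a ring of five atoms, and the labels leave us two ways of doing it. In one way C4-C2 forms and N5-C7 forms, which gives `COC(=O)C[c:7]1[cH:2][c:4](C(F)(F)F)[n:6][n:5]1C`; this is the substituted carbon at nitrogen path. In the other way C4-C7 forms and N5-C2 forms, which gives `COC(=O)C[c:7]1[cH:2][n:5](C)[n:6][c:4]1C(F)(F)F`; this is the substituted carbon at carbon path. In each ring the methyl group stays on N5 and the trifluoromethyl group stays on C4. What differs is the neighbour that C7 receives.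

What should we look for from these structures alone? The forecaster reasoned that the new bond at C4 would run ahead of the one at nitrogen. It reasoned that C7 coming toward C4 would then push the ester-bearing methylene into the trifluoromethyl group. The forecaster thought that pairing C4 with the bare C2 would avoid this. The forecaster argued that the largest frontier coefficients would lie on C4 and on C2, and that this pairing would be the better orbital match. The forecaster judged that the trifluoromethyl group would make C4 more electrophilic and would reinforce bonding to C2. The forecaster judged that the ester group one carbon removed from C7 would pull too weakly to reverse this. The forecaster expected that the substituted carbon at nitrogen path would have the lower barrier.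

Energies are given in electronic energy at ωB97M-V/def2-TZVP//B3LYP-D3(BJ)/def2-SVP in the gas phase and a barrier is counted from the separated molecules, unless something else is named. Now the barriers of the two paths. The blind forecast that the substituted carbon at nitrogen path would have the lower barrier does not hold: the barrier in electronic energy above the separated molecules at ωB97M-V/def2-TZVP//B3LYP-D3(BJ)/def2-SVP in the gas phase on the substituted carbon at nitrogen path, 6.1 kcal/mol, and that on the substituted carbon at carbon path, 6.6 kcal/mol, are about the same.

Next we walk along each path to its saddle point, where the reacting atoms form a ring of five atoms. We begin with the pairing of C4 and C2, whose optimised saddle point has lengths of 2.21 Å for C4-C2 and 2.65 Å for N5-C7 at the transition state of the substituted carbon at nitrogen path. The pairing of C4 and C7 has lengths of 2.38 Å for C4-C7 and 2.37 Å for N5-C2 at the transition state of the substituted carbon at carbon path. We fix our terms here: charges are IAO charges and bond orders are Wiberg bond orders in the IAO basis, at B3LYP-D3(BJ)/def2-SVP. How far along is each path? The transition state is early in both paths. And the two new bonds on the substituted carbon at carbon path? At the transition state of the substituted carbon at carbon path, C4-C7 and N5-C2 are about equally far along.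

With both saddle points on the board, how do the two barriers stand against each other? The barrier in electronic energy above the separated molecules at ωB97M-V/def2-TZVP//B3LYP-D3(BJ)/def2-SVP in the gas phase of the substituted carbon at carbon path and that of the substituted carbon at nitrogen path lie 0.5 kcal/mol apart, which counts as about the same. The substituted carbon at nitrogen path and the substituted carbon at carbon path lie too close to name a winner.

Now we go through the charges at these saddle points, atom by atom. At the carbon bearing the trifluoromethyl group, the charge on C4 at the transition state of the substituted carbon at nitrogen path, -0.07 e, and that at the transition state of the substituted carbon at carbon path, -0.08 e, are about the same. At the nitrogen bearing the methyl group, the charge on N5 at the transition state of the substituted carbon at nitrogen path, -0.19 e, is more negative than that at the transition state of the substituted carbon at carbon path, -0.15 e. Then come the two carbons of the old triple bond. The pairing of C4 and C2 has -0.23 e on C2 at the transition state of the substituted carbon at nitrogen path and 0.01 e on C7. The pairing of C4 and C7 has -0.22 e on C2 at the transition state of the substituted carbon at carbon path and -0.03 e on C7.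

Then we go on to the finished rings. The reaction energy in electronic energy between the separate, relaxed molecules of the two sides at ωB97M-V/def2-TZVP//B3LYP-D3(BJ)/def2-SVP in the gas phase on the substituted carbon at nitrogen path, -120.4 kcal/mol, is lower than that on the substituted carbon at carbon path, -118.8 kcal/mol. For the same two saddle points, the barrier in electronic energy above the separated molecules at B3LYP-D3(BJ)/def2-SVP in the gas phase on the substituted carbon at nitrogen path, 0.5 kcal/mol, and that on the substituted carbon at carbon path, 1.0 kcal/mol, are about the same.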